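Look at the drawing with me before any energy comes up. The reactant is `OC1([CH2:8][C:7]#[N:6])CC1`. What sits on the reacting atoms? C8 is a methylene carbon. On one side it is bonded to a ring carbon of a cyclopropane, and that same ring carbon also carries a hydroxyl group. On the other side C8 is bonded to C7, the carbon of a cyano group, and C7 is triply bonded to N6.

Now the product, `OC1([CH2:8][N+:6]#[C-:7])CC1`. What has changed? The cyano group has turned round. C8 is now attached to N6, which bears a formal positive charge, and C7 stands at the end of the chain with a formal negative charge. The cyclopropane and the hydroxyl group are drawn the same on both sides. So two bonds are involved: C8-C7 breaks and C8-N6 forms.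

What shape does the saddle point have? The reacting atoms C8, C7 and N6 form a ring of three atoms there.

How high is the climb from the nitrile to that saddle point, and how much does the answer move when the level changes? You need a convention for that, and it goes as follows: the level is B3LYP-D3(BJ)/def2-SVP in the gas phase and the energies are given in electronic energy, unless something else is named; a barrier is counted from the minimum at the reactant end of the path.

Take the geometry's own level to start with. There the calculation gives a 60.5 kcal/mol barrier in electronic energy above the minimum at the reactant end of the path at B3LYP-D3(BJ)/def2-SVP in the gas phase. For the step as a whole it gives a reaction energy of 20.0 kcal/mol in electronic energy between the minima at the two ends of the path at B3LYP-D3(BJ)/def2-SVP in the gas phase.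

What happens with the same functional and basis set when the dispersion term is left off? The calculation then gives a 61.0 kcal/mol barrier in electronic energy above the minimum at the reactant end of the path at B3LYP/def2-SVP//B3LYP-D3(BJ)/def2-SVP in the gas phase. Set against the starting value, going from B3LYP-D3(BJ)/def2-SVP to B3LYP/def2-SVP//B3LYP-D3(BJ)/def2-SVP, in electronic energy in the gas phase, moves the barrier, counted from the minimum at the reactant end of the path, by 0.4 kcal/mol, which counts as about the same. The isonitrile end comes out with a reaction energy of 20.2 kcal/mol in electronic energy between the minima at the two ends of the path at B3LYP/def2-SVP//B3LYP-D3(BJ)/def2-SVP in the gas phase.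

And with the other functional and its basis set? Here the calculation gives a 55.9 kcal/mol barrier in electronic energy above the minimum at the reactant end of the path at ωB97M-V/def2-TZVP//B3LYP-D3(BJ)/def2-SVP in the gas phase. For the two ends of the path it gives a reaction energy of 20.3 kcal/mol in electronic energy between the minima at the two ends of the path at ωB97M-V/def2-TZVP//B3LYP-D3(BJ)/def2-SVP in the gas phase. As for the barrier's shift, going from B3LYP-D3(BJ)/def2-SVP to ωB97M-V/def2-TZVP//B3LYP-D3(BJ)/def2-SVP, in electronic energy in the gas phase, lowers the barrier, counted from the minimum at the reactant end of the path, by 4.6 kcal/mol.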